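Start with what sits on the reacting atoms: `C[CH:4]=[CH2:3].N#Cc1ccc([C:10](=[O:6])[O:5][OH:2])cc1>>C[C@@H:4]1[CH2:3][O:2]1.N#Cc1ccc([C:10]([OH:6])=[O:5])cc1`. In the alkene, C4 carries a methyl group and C3 is the bare methylene end. In the peracid, O2 carries H2 and is bonded to O5. O5 sits on the carbonyl carbon C10, and C10 stands on a benzene ring with a cyano group para to it.

What has to change? C3-O2 and C4-O2 form. O2-O5 and O2-H2 break, and H2-O6 forms. C3-C4 drops to a single bond, O5-C10 rises to a double bond, and C10-O6 drops to a single bond. On the right you see a three-membered ring holding one oxygen, next to a carboxylic acid.

The step drawn here, read from left to right, is an epoxidation of an alkene by a peracid (the Prilezhaev reaction).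

What could you guess from the structures alone? The forecaster reasoned that the methyl group would make the alkene a better nucleophile. It reasoned that the cyano group should make O2 more electrophilic. Both effects were expected to lower the barrier. The forecaster argued that a weak O2-O5 bond and the pi bond of C3-C4 would be traded for two new carbon-oxygen bonds. The three-membered ring was expected to offset only part of that gain.

Now for the calculation. Unless something else is named, barriers are counted from the separated molecules and given in electronic energy, in the gas phase, at ωB97M-V/def2-TZVP//B3LYP-D3(BJ)/def2-SVP. How high is the saddle point? The calculation gives a barrier of 21.0 kcal/mol above the separated molecules, in electronic energy at ωB97M-V/def2-TZVP//B3LYP-D3(BJ)/def2-SVP in the gas phase. The blind forecast of 14.0 kcal/mol for the barrier in electronic energy above the separated molecules at ωB97M-V/def2-TZVP//B3LYP-D3(BJ)/def2-SVP in the gas phase lies 7.0 kcal/mol under the calculated value.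

Which number do you quote, though? Add zero-point energy and you have a barrier of 21.0 kcal/mol above the separated molecules, in electronic energy with zero-point energy at ωB97M-V/def2-TZVP//B3LYP-D3(BJ)/def2-SVP in the gas phase. Enthalpy brings a barrier of 20.9 kcal/mol above the separated molecules, in enthalpy at ωB97M-V/def2-TZVP//B3LYP-D3(BJ)/def2-SVP in the gas phase. Pass to free energy and you reach a barrier of 32.0 kcal/mol above the separated molecules, in free energy (harmonic, 1 atm) at ωB97M-V/def2-TZVP//B3LYP-D3(BJ)/def2-SVP in the gas phase. The low modes after Grimme give a barrier of 33.2 kcal/mol above the separated molecules, in free energy (low modes after Grimme, 1 atm) at ωB97M-V/def2-TZVP//B3LYP-D3(BJ)/def2-SVP in the gas phase.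

A standard state fixes the concentration or pressure at which each dissolved species is counted, and a free energy depends on that choice. Take the molar state and the harmonic treatment shows a barrier of 30.1 kcal/mol above the separated molecules, in free energy (harmonic, 1 M) at ωB97M-V/def2-TZVP//B3LYP-D3(BJ)/def2-SVP in the gas phase. With the low modes after Grimme, the molar state shows a barrier of 31.3 kcal/mol above the separated molecules, in free energy (low modes after Grimme, 1 M) at ωB97M-V/def2-TZVP//B3LYP-D3(BJ)/def2-SVP in the gas phase.

What if you keep the geometries and change the functional and the basis set? With the saddle point and the minima on both sides kept as optimised at B3LYP-D3(BJ)/def2-SVP, the barrier in electronic energy above the separated molecules in the gas phase comes to 10.7 kcal/mol at B3LYP-D3(BJ)/def2-SVP, 11.7 kcal/mol at B3LYP-D3(BJ)/def2-TZVP, 23.1 kcal/mol at M06-2X/6-311+G(d,p) and 21.0 kcal/mol at ωB97M-V/def2-TZVP. From B3LYP-D3(BJ)/def2-SVP to B3LYP-D3(BJ)/def2-TZVP//B3LYP-D3(BJ)/def2-SVP the barrier, counted from the separated molecules, moves by 1.0 kcal/mol: the two values count as about the same; both barriers are in electronic energy in the gas phase. From B3LYP-D3(BJ)/def2-SVP to M06-2X/6-311+G(d,p)//B3LYP-D3(BJ)/def2-SVP the barrier, counted from the separated molecules, rises by 12.4 kcal/mol; both barriers are in electronic energy in the gas phase.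

And a surrounding medium? Going from the gas phase to a conductor-like polarizable continuum model of acetonitrile at B3LYP-D3(BJ)/def2-SVP, in electronic energy, lowers the barrier, counted from the separated molecules, by 2.0 kcal/mol. Going from the gas phase to the SMD (solvation model based on density) continuum model of acetonitrile at B3LYP-D3(BJ)/def2-SVP, in electronic energy, lowers the barrier, counted from the separated molecules, by 1.4 kcal/mol. Going from the gas phase to the SMD (solvation model based on density) continuum model of toluene at B3LYP-D3(BJ)/def2-SVP, in electronic energy, moves the barrier, counted from the separated molecules, by 0.6 kcal/mol: the two values count as about the same.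

Where does the step lead? The path shows a reaction energy of -56.9 kcal/mol between the minima at the two ends of the path, in electronic energy at ωB97M-V/def2-TZVP//B3LYP-D3(BJ)/def2-SVP in the gas phase. It also has a reaction energy of -57.2 kcal/mol between the minima at the two ends of the path, in electronic energy at B3LYP-D3(BJ)/def2-SVP in the gas phase. The step has a reaction energy of -51.2 kcal/mol between the separate, relaxed molecules of the two sides, in electronic energy at ωB97M-V/def2-TZVP//B3LYP-D3(BJ)/def2-SVP in the gas phase. The blind forecast of -53.0 kcal/mol for the reaction energy in electronic energy between the separate, relaxed molecules of the two sides at ωB97M-V/def2-TZVP//B3LYP-D3(BJ)/def2-SVP in the gas phase lies 1.8 kcal/mol under the calculated value and counts as a hit.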